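`Clc1ccc([C:9]#[N+:3][CH-:4][C:8]2=[C:2]([CH3:5])CCC2)cc1`

The nitrile carbon C9 bears a para-chlorophenyl group and is triply bonded to N3, which holds the formal positive charge. The neighbour of N3, C4, holds the formal negative charge and one hydrogen. C4 is joined to C8, and C8 is doubly bonded to C2. C2 bears the methyl carbon C5, which carries three hydrogens, among them H5. The carbocycle of the reactant is five-membered, and the atoms C5, C2, C8, C4, N3 and C9 form one unbroken chain. As drawn, the step reads `Clc1ccc([C:9]#[N+:3][CH-:4][C:8]2=[C:2]([CH3:5])CCC2)cc1>>Clc1ccc(/[CH:9]=[N:3]/[CH:4]=[C:8]2/CCC[C:2]2=[CH2:5])cc1`. As drawn, from left to right, this step is a [1,6] shift of hydrogen from a methyl group, cis to the dipole on the far carbon of the vinyl group, to the nitrile carbon of a C-vinyl nitrile ylide, giving a 2-azatriene.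

The drawing asks for one new bond and one lost: H5-C9 forms and H5-C5 breaks. Along the chain, C5-C2 rises to a double bond, C2-C8 drops to a single bond, C8-C4 rises to a double bond and N3-C9 drops from a triple to a double bond. The saddle point and the minima on both sides were optimised at B3LYP-D3(BJ)/def2-SVP, and each other level named below is a single point on those same structures. How high is the barrier to this transfer of H5, and how far does that number differ from level to level? What reaction energy belongs to each level?

Here the level is B3LYP-D3(BJ)/def2-SVP in the gas phase, energies are told in electronic energy and a barrier is measured from the reactant at its lowest located minimum, save where something else is named. On the optimised structures the calculation finds a barrier of 14.6 kcal/mol at B3LYP-D3(BJ)/def2-SVP in the gas phase, in electronic energy, above the reactant at its lowest located minimum. A change of basis set alone brings a barrier of 16.1 kcal/mol at B3LYP-D3(BJ)/def2-TZVP//B3LYP-D3(BJ)/def2-SVP in the gas phase, in electronic energy, above the reactant at its lowest located minimum. A change of functional on the basis set of the geometry brings a barrier of 13.3 kcal/mol at PBE0-D3(BJ)/def2-SVP//B3LYP-D3(BJ)/def2-SVP in the gas phase, in electronic energy, above the reactant at its lowest located minimum. A third single point, with its own functional and basis set, yields a barrier of 18.4 kcal/mol at M06-2X/6-311+G(d,p)//B3LYP-D3(BJ)/def2-SVP in the gas phase, in electronic energy, above the reactant at its lowest located minimum. The fourth single point yields a barrier of 18.0 kcal/mol at ωB97M-V/def2-TZVP//B3LYP-D3(BJ)/def2-SVP in the gas phase, in electronic energy, above the reactant at its lowest located minimum.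

Now the product, with its exocyclic double bond on C2 and its new hydrogen on C9. For the optimised structures the calculation has a -22.2 kcal/mol reaction energy at B3LYP-D3(BJ)/def2-SVP in the gas phase, in electronic energy, between the reactant and the product, each at its lowest located minimum. The change of basis set alone brings a -22.4 kcal/mol reaction energy at B3LYP-D3(BJ)/def2-TZVP//B3LYP-D3(BJ)/def2-SVP in the gas phase, in electronic energy, between the reactant and the product, each at its lowest located minimum. The change of functional brings a -21.7 kcal/mol reaction energy at PBE0-D3(BJ)/def2-SVP//B3LYP-D3(BJ)/def2-SVP in the gas phase, in electronic energy, between the reactant and the product, each at its lowest located minimum. The third single point yields a -24.1 kcal/mol reaction energy at M06-2X/6-311+G(d,p)//B3LYP-D3(BJ)/def2-SVP in the gas phase, in electronic energy, between the reactant and the product, each at its lowest located minimum. The fourth yields a -24.8 kcal/mol reaction energy at ωB97M-V/def2-TZVP//B3LYP-D3(BJ)/def2-SVP in the gas phase, in electronic energy, between the reactant and the product, each at its lowest located minimum.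

The barriers can now be set, one at a time, against the value at the level of the geometry. For the change of basis set, going from B3LYP-D3(BJ)/def2-SVP to B3LYP-D3(BJ)/def2-TZVP//B3LYP-D3(BJ)/def2-SVP, in electronic energy in the gas phase, raises the barrier, counted from the reactant at its lowest located minimum, by 1.5 kcal/mol. For the change of functional, going from B3LYP-D3(BJ)/def2-SVP to PBE0-D3(BJ)/def2-SVP//B3LYP-D3(BJ)/def2-SVP, in electronic energy in the gas phase, lowers the barrier, counted from the reactant at its lowest located minimum, by 1.3 kcal/mol. For the third single point, going from B3LYP-D3(BJ)/def2-SVP to M06-2X/6-311+G(d,p)//B3LYP-D3(BJ)/def2-SVP, in electronic energy in the gas phase, raises the barrier, counted from the reactant at its lowest located minimum, by 3.8 kcal/mol. For the fourth, going from B3LYP-D3(BJ)/def2-SVP to ωB97M-V/def2-TZVP//B3LYP-D3(BJ)/def2-SVP, in electronic energy in the gas phase, raises the barrier, counted from the reactant at its lowest located minimum, by 3.4 kcal/mol.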